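We begin with what the forecaster could see: two structures, the list of bonds that change, the level and the medium. It could see no energy, no length and no charge from the calculation. So let us put on the board what it had, `C/[CH:6]=[CH:3]\N.N[NH:5][CH3:2]>>C[CH:6]([CH:3](N)[NH:5]N)[CH3:2]`. Partner A is `[CH3:2][NH:5]N`, which bears C2 and N5, and partner B is `C/[CH:6]=[CH:3]\N`, which bears C3 and C6. In partner A, C2 is a methyl carbon bonded to N5, and N5 carries a second nitrogen. In partner B, a double bond joins C3 and C6; C3 bears an amino group and C6 a methyl group. Reading across the arrow, C2-C6 forms, N5-C3 forms and C2-N5 breaks, while C3-C6 drops to a single bond. The reacting atoms C2, N5, C3 and C6 make up a ring of four atoms at the transition state.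

Now let us follow the forecaster from these drawings. The forecaster pictured a four-center exchange, with C2 passing from N5 to C6 as N5 attaches to C3. The forecaster argued that a step of this kind should be costly without a metal or catalyst, since the orbitals would overlap poorly. It reasoned that the amino group on C3 should push electron density onto C6 and leave C3 open to attack by N5. The forecaster judged that this help would offset only part of the cost. For the geometry, the forecaster expected a stretched C2-N5 bond. It expected N5-C3 to be somewhat shorter, since attack at C3 should run slightly ahead. It assumed that making and breaking would advance evenly, so that the transition state should be central.

Now we turn to the calculation. Energies are given in electronic energy at M06-2X/def2-TZVP//B3LYP-D3(BJ)/def2-SVP in the gas phase, unless something else is named, and a barrier is counted from the separated molecules. The optimised structure has a single imaginary frequency of 527i cm-1. What does it cost to reach that point? The 53.6 kcal/mol of electronic energy to distort partner A, the 32.2 kcal/mol of electronic energy to distort partner B and the electronic interaction energy of -7.2 kcal/mol between them add up to the barrier of 78.6 kcal/mol in electronic energy above the separated molecules at B3LYP-D3(BJ)/def2-SVP in the gas phase. Of the two distortion costs, the electronic distortion energy of partner A at B3LYP-D3(BJ)/def2-SVP in the gas phase, 53.6 kcal/mol, is larger than that of partner B, 32.2 kcal/mol. As for the frontier orbitals of the two partners, the gap from the HOMO of partner A to the LUMO of partner B at B3LYP-D3(BJ)/def2-SVP, 7.4 eV, is larger than the gap from the HOMO of partner B to the LUMO of partner A at B3LYP-D3(BJ)/def2-SVP, 6.7 eV. How high is the climb, then? Our reference figure for the step is an 85.8 kcal/mol barrier in electronic energy above the separated molecules at M06-2X/def2-TZVP//B3LYP-D3(BJ)/def2-SVP in the gas phase. The blind forecast of 58.0 kcal/mol for the barrier in electronic energy above the separated molecules at M06-2X/def2-TZVP//B3LYP-D3(BJ)/def2-SVP in the gas phase came out 27.8 kcal/mol too low.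

Let us look at the bonds one at a time, beginning with the one that breaks. The starting structure has C2-N5 measuring 1.45 Å at the reactant end of the path, and the transition state has C2-N5 measuring 1.94 Å at the transition state. On this stretched bond, the forecast of 2.05 Å for C2-N5 came out 0.11 Å too long, which counts as a hit. Next we take the nitrogen-carbon bond that forms. The product has N5-C3 measuring 1.45 Å at the product end of the path, and the transition state has N5-C3 measuring 1.55 Å at the transition state. The forecast of 1.95 Å for N5-C3 came out 0.40 Å too long. The remaining new bond, joining the methyl carbon to partner B, appears in the same structure with C2-C6 measuring 2.48 Å.

To follow the electrons along the path we need one convention: by bond order is meant the Wiberg bond order in the IAO basis, by charge the IAO charge, at B3LYP-D3(BJ)/def2-SVP. Let us write the three bonds side by side on the board. N5-C3 has made 82% of its change in bond order at the transition state. Beside it, C2-N5 has made 52% of its change in bond order. For the bond to the methyl carbon, C2-C6 has made 39% of its change in bond order. Across the set, the three forming and breaking bonds have made 58% of their change in bond order on average. That brings us to the look of the transition state: the blind forecast that the transition state would be central holds: the transition state is central.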